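`[H]/N=C1/CCC[CH2:3][O:9]1`

I have a ring that gives off two hydrogens from one carbon: what is the barrier of that step, and what do I allow for on a next step of its kind?

Let us read the drawing outward from the reacting atoms, beginning at C3, a methylene carbon of the ring that carries H3a and H3b and stands next to the ring oxygen O9: `[H]/N=C1/CCC[CH2:3][O:9]1>>[H][H].[H]/N=C1/CCC[C-:3]=[O+:9]1`. A class means here the same pattern of bonds that form, break or change their order, between the same elements; its members are steps of two public data sets, computed anew.

Now take the molecule piece by piece, as a patient reader of the drawing does. The reactant is a six-membered ring of five carbons and one oxygen. O9 bears no hydrogen and has two single bonds: one to C3, the other to the ring carbon that carries the imino group. That group is a carbon-nitrogen double bond outside the ring, with one hydrogen on the nitrogen. On its other side C3 is bonded to a methylene carbon, and three such carbons in a row lead round the ring to the imino carbon. None of the bonds that change touches the imino group.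

In this step two bonds break, C3-H3a and C3-H3b, and one bond forms, H3a-H3b, between the two hydrogens that C3 carried. That new bond is the whole of one product, a hydrogen molecule. C3-O9 rises to a double bond. In the other product the ring stays closed, C3 bears no hydrogen and a formal negative charge, and O9 bears a formal positive charge. At the saddle point three of the four named atoms, C3, H3a and H3b, form a ring, and C3-O9 lies outside it.

Counted from the minimum at the reactant end of the path: electronic energies, gas phase, geometries from B3LYP-D3(BJ)/def2-SVP throughout. -2.2 kcal/mol: by so much this step's barrier moves from M06-2X/def2-TZVP, 97.4 kcal/mol, to ωB97M-V/def2-TZVP, 95.2 kcal/mol. Over 75 steps of the class, computed alike, that change has a median of -2.8 kcal/mol; its middle eight tenths run from -3.0 kcal/mol to -2.5 kcal/mol: this step lies over the upper end of that span. For a next step of this class computed alike: add the class's median to the barrier at M06-2X/def2-TZVP and allow for 0.3 kcal/mol: in eight of ten or more of these steps the sum lay that near the barrier at ωB97M-V/def2-TZVP. On this step itself 97.4 kcal/mol with the median added gives 94.6 kcal/mol, 0.6 kcal/mol from the 95.2 kcal/mol at ωB97M-V/def2-TZVP: outside that allowance; taken as it is, the barrier at M06-2X/def2-TZVP misses that at ωB97M-V/def2-TZVP by 2.2 kcal/mol; this step is itself among the 75 steps counted.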